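Let us take the bonds on the board in `C[C:4]#[N+:2][C-:3](Oc1ccccc1)[CH:9]=[CH2:8]>>C[C:4]1=[N:2][C:3](Oc2ccccc2)=[CH:9][CH2:8]1`: C4-C8 has to form, and no bond has to break. As drawn, from left to right, this step is a 1,5-electrocyclisation of a C-vinyl nitrile ylide.

We read the reactant atom by atom. C4 carries a methyl group and stands in a triple bond to N2, which bears the formal positive charge. Next to N2 stands C3, with the formal negative charge, a phenoxy group and the vinyl group made of C9 and C8. C8 is the methylene end of that vinyl group. The drawn product `C[C:4]1=[N:2][C:3](Oc2ccccc2)=[CH:9][CH2:8]1` holds a five-membered ring and no formal charges. Comparing the two drawings, C4-N2 drops to a double bond, C3-C9 rises to a double bond and C9-C8 drops to a single bond. C3-N2 is drawn single on both sides.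

That leaves us with questions to put to the calculation. How far apart are C4 and C8 at the saddle point, and how much of the new bond exists there? What happens meanwhile along the chain from N2 through C3 and C9 to C8? Does either end of the new bond change its charge on the way up? How high is the climb, and where does the step end?

By bond order is meant the Wiberg bond order in the IAO basis, by charge the IAO charge, at B3LYP-D3(BJ)/def2-SVP. We start with the new bond. The optimised saddle point has a single imaginary frequency of 354i cm-1. Its geometry shows a C4-C8 distance of 2.48 Å at the transition state and a bond order of 0.31 for C4-C8. C4-C8 has made 24% of its change in bond order. The closed ring has a C4-C8 distance of 1.52 Å at the product end of the path.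

Now the chain. The same structure carries a bond order of 1.29 for C3-C9 at the transition state, with a bond order of 1.60 for C9-C8 and a bond order of 1.37 for C3-N2.

Next we look at the two ends of the new bond. The calculation has -0.03 e on C4 at the reactant end of the path and 0.03 e on C4 at the transition state. At the other end we find -0.30 e on C8 at the reactant end of the path and -0.30 e on C8 at the transition state.

Where does this structure lie between reactant and product, and is anything else met along the way? The saddle point is early, and the path has a single stage.

How high is the climb, then? Unless something else is named, an energy here is an enthalpy at B3LYP-D3(BJ)/def2-TZVP on geometries from B3LYP-D3(BJ)/def2-SVP in the gas phase, and a barrier is counted from the reactant at its lowest located minimum. For this ring closure the calculation gives a 10.0 kcal/mol barrier in enthalpy above the reactant at its lowest located minimum at B3LYP-D3(BJ)/def2-TZVP//B3LYP-D3(BJ)/def2-SVP in the gas phase.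

Does a surrounding medium move that climb? Going from the gas phase to the SMD (solvation model based on density) continuum model of acetonitrile at B3LYP-D3(BJ)/def2-SVP, in electronic energy, moves the barrier, counted from the reactant at its lowest located minimum, by 1.0 kcal/mol, which counts as about the same.

And where does the step end? The calculation places it at a reaction energy of -41.4 kcal/mol in enthalpy between the separate, relaxed molecules of the two sides at B3LYP-D3(BJ)/def2-TZVP//B3LYP-D3(BJ)/def2-SVP in the gas phase. On the same geometries the more reliable ωB97M-V/def2-TZVP gives this step a reaction energy of -51.5 kcal/mol in enthalpy.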